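`C/[CH:5]=[N+:4](/C)[O-:1].O=C/[CH:3]=[CH:6]/C(F)(F)F`

Let us begin with what sits where on the board. In the nitrone, C5 carries a methyl group and one hydrogen, and its neighbour N4 carries a methyl group and O1. N4 bears the positive formal charge and O1 the negative one. In the alkene, C3 carries a formyl group and one hydrogen, and C6 carries a trifluoromethyl group and one hydrogen. We write the step out in full: `C/[CH:5]=[N+:4](/C)[O-:1].O=C/[CH:3]=[CH:6]/C(F)(F)F>>C[C@@H:5]1[N:4](C)[O:1][C@H:3](C=O)[C@H:6]1C(F)(F)F`.

The step drawn here, read from left to right, is a 1,3-dipolar cycloaddition of a nitrone to an alkene.

We read across the arrow. C5-C6 forms, and O1-C3 forms. Those are two new bonds, one at each end of the nitrone's three-atom chain. C5-N4 drops to a single bond, and C6-C3 drops to a single bond. The product holds a five-membered ring with three carbons, one nitrogen and one oxygen. Neither O1 nor N4 bears a formal charge in that ring, and the formyl group and the trifluoromethyl group stay on the carbons that carried them on the left. The drawing also fixes the configuration at C5, C3 and C6. The transition state that we follow here has the exo shape, with formyl as the reference group, and it is s-cis at the carbonyl group on C3.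

Now we walk along the path, and we need our conventions on the board. Unless something else is named, barriers are counted from the complex of the two partners and given in electronic energy, in the gas phase, at B3LYP-D3(BJ)/def2-SVP. In what comes next, by bond order is meant the Wiberg bond order in the IAO basis.

We keep our eyes on C5-C6 and O1-C3: once 3% of the stretch of the path in which the bonds change lies behind, the electronic energy at B3LYP-D3(BJ)/def2-SVP in the gas phase has come to 3.8 kcal/mol above the complex of the two partners; C5-C6 measures 2.68 Å (bond order 0.08), O1-C3 measures 2.52 Å (0.08).

Where does the transition state lie? The transition state lies at 48% of the stretch of the path in which the bonds change. In the calculation the step has a barrier that comes to 11.6 kcal/mol in electronic energy above the complex of the two partners at B3LYP-D3(BJ)/def2-SVP in the gas phase. Right beside it we write a barrier that comes to 15.6 kcal/mol in electronic energy above the complex of the two partners at ωB97M-V/def2-TZVP//B3LYP-D3(BJ)/def2-SVP in the gas phase.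

How far have the two forming bonds come at that point? At the transition state the two forming bonds stand, on average, at 40% of their change in bond order; under 40% counts as early and over 60% as late, so it is central; the per cent of the stretch measures something else, the place on the way.

Which of the two new bonds has come further there? At the transition state, O1-C3 is less advanced than C5-C6.

And do C5-C6 and O1-C3 change together or one after the other? Along the path C5-C6 changes before O1-C3. On the board we note that C5-C6 reaches half of its change at 48% of the stretch of the path in which the bonds change. Next to it we note that O1-C3 reaches half of its change at 66% of that stretch. The path runs in one stage.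

Now we return to C5-C6 and O1-C3 on the far side of the transition state: once 97% of the stretch of the path in which the bonds change lies behind, the electronic energy at B3LYP-D3(BJ)/def2-SVP in the gas phase has come to 7.9 kcal/mol below the complex of the two partners; C5-C6 measures 1.59 Å (bond order 0.92), O1-C3 measures 1.58 Å (0.85).

At 97% of that stretch the path is not yet at its end: the energy there lies 8.0 kcal/mol above the minimum at the product end of the path. The calculation assigns the step a reaction energy that comes to -15.9 kcal/mol in electronic energy between the minima at the two ends of the path at B3LYP-D3(BJ)/def2-SVP in the gas phase.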